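`Br[c:8]1o[cH:9][cH:3][cH:1]1.O=C[C:7](Cl)=[CH2:6]>>O=C[C@@:7]1(Cl)[C@@H:9]2O[C@@:8](Br)([CH:1]=[CH:3]2)[CH2:6]1`

`CC[c:8]1o[cH:9][cH:3][cH:1]1.O=C[C:7](Cl)=[CH2:6]>>CC[C@@:8]12O[C@@H:9]([CH:3]=[CH:1]1)[C@@:7](Cl)(C=O)[CH2:6]2`

Each of the two reactions drawn here, read from left to right, is a Diels-Alder reaction.

One change between the two structures: the group on C8 of the furan, a bromine atom in the bromo member and an ethyl group in the ethyl member. The rest of the two drawings is shared. The furan is the diene in both, a five-membered ring with its oxygen between C8 and C9; C1 is bonded to C8, C3 to C9, and C1 and C3 are the two inner carbons. The dienophile is one molecule for both members: an alkene with a methylene end, C6, and a second carbon, C7, carrying a chlorine atom and a formyl group. Two bonds form, C8-C6 and C9-C7, and no bond breaks as drawn. In the ring, C8-C1 and C3-C9 drop to single bonds and C1-C3 rises to a double bond; C6-C7 drops to a single bond. The changed group stands directly on a reacting atom: C8 is one of the two furan carbons that take a new bond. Each product is a six-membered carbocycle, C8, C1, C3, C9, C7, C6, with the oxygen bridging C8 and C9. C8 is a bridgehead carrying the bromine or the ethyl group, and C9 is a bridgehead carrying hydrogen. C7, bonded to C9, carries the chlorine and the formyl group, and the methylene C6 is bonded to C8.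

No structure is optimised anew for the other kind of energy: geometries and harmonic frequencies are those of B3LYP-D3(BJ)/def2-SVP; at 1.0 kcal/mol or less a gap counts as too close to call; the two barriers have one kind of zero: the separated molecules; all barriers here come from one level, B3LYP-D3(BJ)/def2-SVP, in the gas phase; the free energies are for 298.15 K, each molecule taken as an ideal gas at 1 atm; at the saddle point the two molecules move as one: of two molecules' translation and rotation only one molecule's is left, and the free energy counts that loss where the electronic energy does not.

The bromo member comes to a barrier of 12.3 kcal/mol in electronic energy, the ethyl member to one of 11.1 kcal/mol, a gap of 1.2 kcal/mol with the ethyl member as the lower.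

In free energy the calculation gives 26.7 kcal/mol for the bromo member and 26.0 kcal/mol for the ethyl member: 0.7 kcal/mol apart, and so too close to call.

Going from electronic energy to free energy, the barrier of the bromo member moves by +14.4 kcal/mol, that of the ethyl member by +14.9 kcal/mol; taken as the ethyl member's barrier less the bromo member's, the gap is -1.2 kcal/mol in electronic energy and -0.7 kcal/mol in free energy, a move of 0.5 kcal/mol.

For the 3,505 pairs counted in this class, which 3,749 reactions make up, barriers move by 15.0 kcal/mol in the median, gaps by 0.3 kcal/mol, each taken without its sign; in eight of ten pairs the gap moves by 0.7 kcal/mol at most; the order that is called in electronic energy, in 2,051 pairs, stands in free energy in 1,832, is turned round in 1 and is too close to call in 218; this pair is one of those counted.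

Turning to a further pair of the class, the gap in free energy is estimated as the gap in electronic energy, plus or minus 0.7 kcal/mol in eight cases of ten; a barrier by itself moves by 15.0 kcal/mol in the median, at least twice as far as a gap (0.3 kcal/mol); the 0.7 kcal/mol comes from the spread of the gaps' moves and holds nothing of the error of the harmonic treatment.

Worked on this pair: a move of 0.5 kcal/mol, within the 0.7 kcal/mol that eight of ten keep; the pair's order, called in electronic energy, comes too close to call in free energy.

How often such an estimate holds was counted on some computed cases of the class; for further cases it may hold less often.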